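Which bonds have to be made and broken, and between which atoms, in `[CH2:2]=[N+:6]=[N-:4].COC(=O)[C:9]#[N:1]>>COC(=O)[C:9]1=[N:1][N:4]=[N:6][CH2:2]1`?

As drawn, from left to right, this step is a 1,3-dipolar cycloaddition of a diazo compound to a nitrile.

Two new bonds have to be made, C2-C9 and N4-N1, and each of them joins an atom of one molecule to an atom of the other. Take the molecules one at a time. One of them, `[CH2:2]=[N+:6]=[N-:4]`, is diazomethane, a chain of three heavy atoms: the carbon C2 at one end, the nitrogen N6 in the middle and the nitrogen N4 at the other end. C2 carries two hydrogens and is double-bonded to N6. N6 bears a formal positive charge and N4 a formal negative charge. The other molecule, `COC(=O)[C:9]#[N:1]`, is methyl cyanoformate. C9 and N1 are the two atoms of its cyano group, joined by a triple bond. C9 carries the ester group, attached through the carbonyl carbon, and N1 carries no substituent.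

The methylene end C2 bonds to the ester-bearing carbon C9, and the chain end N4 bonds to N1. At the saddle point the reacting atoms C2, C9, N1, N4 and N6 form a ring of five atoms.

Nothing has to break outright. C2-N6 drops to a single bond and C9-N1 drops to a double bond, while N6-N4 is drawn as a double bond on both sides of the reaction. The product, `COC(=O)[C:9]1=[N:1][N:4]=[N:6][CH2:2]1`, is a five-membered ring of two carbons and three nitrogens with no formal charges, and the ester group stays on C9 as a ring substituent.

Electronic energies in the gas phase, barriers from the separated molecules; both levels on geometries from B3LYP-D3(BJ)/def2-SVP.

-4.5 kcal/mol: by so much this step's barrier moves from B3LYP/def2-SVP, 15.8 kcal/mol, to B3LYP-D3(BJ)/def2-SVP, 11.3 kcal/mol.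

The class's own record, 44 steps computed alike: a median move of -6.6 kcal/mol, eight of ten from -8.7 kcal/mol to -5.2 kcal/mol: this step lies over the upper end of that span.

The barrier at B3LYP/def2-SVP with the class's median added came within 2.1 kcal/mol of the barrier at B3LYP-D3(BJ)/def2-SVP in eight of ten or more of these steps: allow for as much on a next step of the class.

This step's own sum, 9.2 kcal/mol, misses its barrier at B3LYP-D3(BJ)/def2-SVP by 2.1 kcal/mol: within the allowance; that allowance is the span's longer side: a step can lie beyond the nearer end of the span and within the allowance; without the median added the miss is 4.5 kcal/mol; this step is one of the 44 steps counted.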